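`O=[S:6]1(=O)[CH2:7][CH:5]=[CH:3][C@@H:9]1Cc1ccccc1>>O=[S:6]=O.c1ccc(C/[CH:9]=[CH:3]/[CH:5]=[CH2:7])cc1`

`O=[S:6]1(=O)[CH2:7][CH:5]=[CH:3][C@H:9]1c1ccc(Br)cc1>>O=[S:6]=O.Brc1ccc(/[CH:9]=[CH:3]/[CH:5]=[CH2:7])cc1`

Read from left to right, both reactions drawn here are of one class: each is a cheletropic loss of sulfur dioxide from a 3-sulfolene to a diene.

Both reactions start from one core, a cyclic sulfone with a five-membered ring of one sulfur and four carbons. Around the ring run S6, C7, C5, C3 and C9; S6 carries two oxygens, C7 is a methylene carbon, and C5 and C3 share the ring's double bond. In the benzyl member and the 4-bromophenyl member alike, C7-S6 and C9-S6 break, and S6 departs with its two oxygens as sulfur dioxide. In the carbon chain that remains, C7-C5 rises to a double bond, C3-C9 rises to a double bond, and C5-C3 drops to a single bond. The one group that is changed sits on C9, an atom whose bond to S6 breaks. In the benzyl member, C9 carries a methylene carbon that links it to an unsubstituted phenyl ring. In the 4-bromophenyl member, a phenyl ring is bonded directly to C9, and bromine stands on the ring carbon opposite that point of attachment. Each reaction gives sulfur dioxide and a diene, with the changed group on C9 at one end of the diene and an unsubstituted methylene, C7, at the other.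

Every barrier below is an electronic energy in the gas phase; a gap is called only where it is larger than 1.0 kcal/mol; either member's barrier starts from the reactant at its lowest located minimum; both levels use one set of geometries, optimised at B3LYP-D3(BJ)/def2-SVP. For the benzyl member the barrier at B3LYP-D3(BJ)/def2-SVP is 19.4 kcal/mol, for the 4-bromophenyl member it is 15.7 kcal/mol, a gap of 3.7 kcal/mol with the 4-bromophenyl member as the lower. At ωB97M-V/def2-TZVP the calculation gives 31.7 kcal/mol for the benzyl member and 29.4 kcal/mol for the 4-bromophenyl member: the 4-bromophenyl member has the lower barrier, by 2.3 kcal/mol. Between B3LYP-D3(BJ)/def2-SVP and ωB97M-V/def2-TZVP the two barriers move by +12.3 kcal/mol (the benzyl member) and +13.7 kcal/mol (the 4-bromophenyl member); with its sign, as the 4-bromophenyl member's barrier less the benzyl member's, the gap reads -3.7 kcal/mol and then -2.3 kcal/mol: a move of 1.4 kcal/mol. Taking the counted pairs of the class together, 397 pairs of 293 reactions, barriers move by 13.9 kcal/mol in the median, gaps by 0.6 kcal/mol, each taken without its sign; in eight of ten pairs the gap moves by 1.1 kcal/mol at most; of the 225 pairs whose gap is called at B3LYP-D3(BJ)/def2-SVP, the order at ωB97M-V/def2-TZVP is the same in 188, the reverse in none and too close to call in 37; this pair is among those counted. As for a further pair of this class, the estimate of the gap at ωB97M-V/def2-TZVP is the gap at B3LYP-D3(BJ)/def2-SVP, to within 1.1 kcal/mol in eight cases of ten; against a gap's 0.6 kcal/mol, a barrier's own median move is 13.9 kcal/mol: twice as much or more; these numbers are on the change of level alone, not on how true either level is. With 1.4 kcal/mol, the move of this pair's gap lies beyond the allowance of 1.1 kcal/mol; the pair's order holds: the 4-bromophenyl member has the lower barrier at B3LYP-D3(BJ)/def2-SVP and at ωB97M-V/def2-TZVP.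

How often such an estimate holds was counted on some computed cases of the class; for further cases it may hold less often.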